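`C[C@H:2]1[CH:4]=[C:8](c2cccc(C#N)c2)[CH2:6][S:7]1(=O)=O`

A: Two bonds have to break, C2-S7 and C6-S7. Then C2-C4 rises to a double bond, C8-C6 rises to a double bond, and C4-C8 drops to a single bond.

B: And what carries those bonds at the start?

A: The reactant is `C[C@H:2]1[CH:4]=[C:8](c2cccc(C#N)c2)[CH2:6][S:7]1(=O)=O`, a five-membered ring with sulfur in it and two oxygens on that sulfur. C2 carries the methyl group. C8 carries the aryl ring with its cyano group. For one outcome, the whole change reads `C[C@H:2]1[CH:4]=[C:8](c2cccc(C#N)c2)[CH2:6][S:7]1(=O)=O>>C/[CH:2]=[CH:4]/[C:8](c1cccc(C#N)c1)=[CH2:6].O=[S:7]=O`.

B: You say one outcome. Where is the fork, if the list of bonds stays the same?

A: In the arrangement about C2-C4. One path goes by the name E-alkene and gives `C=C(/C=C/C)c1cccc(C#N)c1`. The other goes by the name Z-alkene and gives `C=C(/C=C\C)c1cccc(C#N)c1`. Both give `O=S=O` as well. We can follow the two bonds to sulfur along each path. Throughout, by bond order is meant the Wiberg bond order in the IAO basis, by charge the IAO charge, at B3LYP-D3(BJ)/def2-SVP.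

B: Then three things are open. How far has each bond to sulfur come at each transition state? How high is each barrier? In what do the two transition states differ? Take the E-alkene path now: which of the two bonds has come further?

A: In the calculation, C2-S7 has made 63% of its change in bond order at the E-alkene transition state, and C6-S7 has made 38% of its change in bond order. Put as a sequence, C2-S7 is further along than C6-S7 at the E-alkene transition state.

B: And the same two bonds on the Z-alkene path?

A: Here, C2-S7 has made 69% of its change in bond order at the Z-alkene transition state, and C6-S7 has made 45% of its change in bond order. As for the sequence, at the Z-alkene transition state, C2-S7 is further along than C6-S7.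

B: Where do these saddle points stand between the reactant and the products?

A: The transition state is central in both paths.

B: Now the heights. What is the common zero for the two paths?

A: Unless something else is named, an energy here is an electronic energy at ωB97M-V/def2-TZVP on geometries from B3LYP-D3(BJ)/def2-SVP in the gas phase, and a barrier is counted from the reactant at its lowest located minimum.

B: What do the two paths come to, from that zero?

A: The calculation has it that going from the E-alkene path to the Z-alkene path raises the barrier in electronic energy above the reactant at its lowest located minimum at ωB97M-V/def2-TZVP//B3LYP-D3(BJ)/def2-SVP in the gas phase by 5.8 kcal/mol, from 31.9 kcal/mol to 37.7 kcal/mol.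

B: And the verdict between the two?

A: The E-alkene path is favoured over the Z-alkene path, of the paths computed.

B: Now the differences between the two transition states, one question at a time. What about the bond from C2 to sulfur?

A: For C2-S7, the share of its change in bond order that C2-S7 has made at the E-alkene transition state, 63%, is smaller than that at the Z-alkene transition state, 69%.

B: And the bond from C6 to sulfur?

A: For C6-S7, the share of its change in bond order that C6-S7 has made at the E-alkene transition state, 38%, is smaller than that at the Z-alkene transition state, 45%.

B: What do the charges show, on the sulfur and on the two carbons it is parting from?

A: At the sulfur, the charge on S7 at the Z-alkene transition state, 1.49 e, is more negative than that at the E-alkene transition state, 1.52 e. For the carbons, the two paths are about the same in the charge on C2 and the charge on C6, all at the transition state.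

B: What about the two sides of the reaction, with the molecules apart?

A: In the computed energies, the reaction energy in electronic energy between the separate, relaxed molecules of the two sides at ωB97M-V/def2-TZVP//B3LYP-D3(BJ)/def2-SVP in the gas phase on the Z-alkene path, 19.7 kcal/mol, is higher than that on the E-alkene path, 17.2 kcal/mol.

B: One more question: how do the two barriers read at the level of the geometries?

A: The optimised structures give this comparison of their own: the barrier in electronic energy above the reactant at its lowest located minimum at B3LYP-D3(BJ)/def2-SVP in the gas phase on the Z-alkene path, 23.3 kcal/mol, is higher than that on the E-alkene path, 18.9 kcal/mol.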